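Read from the drawing, `C/[N+:7]([CH2-:2])=[CH:3]/[C:5](C)=O.CO[CH:1]=[CH2:8]>>CO[C@H:1]1[CH2:2][N:7](C)[C@H:3]([C:5](C)=O)[CH2:8]1` places an acetyl group on C3, a methyl group on N7 and a methoxy group on C1, while C2 and C8 are methylene ends. As drawn, from left to right, this step is a 1,3-dipolar cycloaddition of an azomethine ylide to an alkene.

The left side holds two molecules. The ylide `C/[N+:7]([CH2-:2])=[CH:3]/[C:5](C)=O` carries the formal positive charge on N7 and the formal negative charge on C2, and a double bond joins N7 to C3. The alkene `CO[CH:1]=[CH2:8]` is methyl vinyl ether, with its double bond between C1 and C8. The right side holds one molecule, `CO[C@H:1]1[CH2:2][N:7](C)[C@H:3]([C:5](C)=O)[CH2:8]1`, a pyrrolidine with a five-membered ring.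

Two bonds form. The new bond C3-C8 joins the carbon bearing the acetyl group to the methylene end of the alkene. The new bond C2-C1 joins the methylene end of the ylide to the carbon bearing the methoxy group. C8-C1 drops to a single bond. The carbon-nitrogen double bond of the ylide is drawn as a single bond on the product side, where the formal charges are gone. The drawing shows each of C1 and C3 as a stereocentre with a defined configuration in the product.

The level is B3LYP-D3(BJ)/def2-SVP in the gas phase, for geometries and harmonic frequencies too; throughout this class two molecules become one; the two reaction energies told here are taken between the separate, relaxed molecules of the two sides, as the product side's energy less the reactant side's. This step's reaction energy is -45.5 kcal/mol in electronic energy and -41.3 kcal/mol with zero-point energy: a correction of +4.2 kcal/mol. The correction is a change in zero-point energy, the energy that every vibration keeps even at absolute zero: one molecule made from two has more vibrations than the two had together. Taking every class together, over 22,029 computed steps in which two molecules become one, none larger than 28 non-hydrogen atoms, around a median of +4.5 kcal/mol, four in five of the corrections lie from +3.4 kcal/mol to +5.6 kcal/mol; a step of an unknown class can go by this: add 4.5 kcal/mol to its electronic reaction energy, give or take 1.1 kcal/mol. That margin comes from the classes counted, most of them cycloadditions, and holds less often outside them. Among 449 counted steps of this class the median correction is +5.2 kcal/mol; +4.6 kcal/mol to +6.3 kcal/mol holds four in five; this step's own correction lies under that range. On a further step of the class the estimate of the reaction energy with zero-point energy is its electronic reaction energy plus 5.2 kcal/mol, give or take 1.1 kcal/mol, that range's farthest reach from its median; the margins told here describe the correction's spread, not the reaction energy's accuracy. Worked on this step, the rule by the count of molecules gives -41.0 kcal/mol; computed: -41.3 kcal/mol; 0.3 kcal/mol apart, inside the count's margin of 1.1 kcal/mol. By the class's rule the estimate is -45.5 kcal/mol plus 5.2 kcal/mol, or -40.3 kcal/mol: a gap of 1.0 kcal/mol to the computed -41.3 kcal/mol, inside that rule's margin of 1.1 kcal/mol; on this step the rule by the count of molecules is the closer of the two; a step beyond the end of the class's range that lies nearer the median can still lie inside the class's margin, which is that range's longer side.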